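Which groups sit at the reacting atoms? Read them off the drawing, `N=[C:2]=[CH2:8].C[CH2:3][NH:5]N>>[H]/N=[CH:2]\[CH3:8].C/[CH:3]=[N:5]/N`: C3 carries a methyl group, N5 carries an amino group, and C2 stands between the methylene end C8 and a nitrogen that bears one hydrogen. What changes in this step is this: two carbon-hydrogen bonds form, a carbon-hydrogen bond breaks, a hydrogen-nitrogen bond breaks, a carbon-nitrogen single bond becomes a double bond and a carbon-carbon double bond becomes a single bond; the class of this step holds steps that start from two molecules, taken from a public data set and computed anew, that share one pattern of such changes with it. Of a structure only the changing bonds, and which of them have an atom in common, decide on membership; 10 non-hydrogen atoms is the largest member's size.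

What are the two molecules? The one that holds C2 is ketenimine, and you can see a double bond on each side of C2. The one that holds C3 is ethylhydrazine, in which C3 bears H3 and a second hydrogen, while N5 bears H5. Where does each of these two hydrogens end up? Take H3: C3-H3 breaks and C2-H3 forms. Now take H5: N5-H5 breaks and C8-H5 forms. What happens to the heavy atoms? C3-N5 rises to a double bond, and C8-C2 drops to a single bond. At the saddle point the reacting atoms form a ring of six atoms: C2, H3, C3, N5, H5 and C8. And what is new in the products? C2 now bears the former H3, C8 is a methyl group, and C3 bears a single hydrogen.

The two barriers told here count from the separated molecules; in this class two molecules meet at the saddle point; all at B3LYP-D3(BJ)/def2-SVP in the gas phase, the geometries and harmonic frequencies too. The energy that vibrations keep at absolute zero, the zero-point energy, differs between starting point and saddle point: that difference is added to the electronic barrier. The electronic barrier of this step, 37.5 kcal/mol, becomes 34.0 kcal/mol with zero-point energy: the correction amounts to -3.5 kcal/mol. Among 51 steps of this class the correction runs from -3.7 kcal/mol to -2.8 kcal/mol in four cases of five, with -3.2 kcal/mol as its median; the step told here lies inside that range. With 3.2 kcal/mol taken off, the electronic barrier met the barrier with zero-point energy within 0.5 kcal/mol in at least four of five counted steps; the same serves for a further step of the class. 37.5 kcal/mol less 3.2 kcal/mol leaves 34.3 kcal/mol; computed: 34.0 kcal/mol; the gap, 0.3 kcal/mol, lies inside the margin.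

How often such an estimate holds was counted on some computed cases of the class; for further cases it may hold less often.

On the same geometries the more reliable ωB97M-V/def2-TZVP gives this step an electronic barrier of 48.0 kcal/mol.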